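`C1CCC([C:7]([CH:6]=[C:10]=[O:5])=[O:8])C1.C[C:3]#[CH:2]>>C[c:3]1[c:10](=[O:5])[cH:6][c:7](C2CCCC2)[o:8][cH:2]1`

`COC[C:7](=[O:8])[CH:6]=[C:10]=[O:5].C[C:3]#[CH:2]>>COC[c:7]1[o:8][cH:2][c:3](C)[c:10](=[O:5])[cH:6]1`

Taken from left to right as drawn, each of the two reactions is a [4+2] cycloaddition of an alpha-oxoketene with an alkyne to a 4H-pyran-4-one.

Both the cyclopentyl member and the methoxymethyl member have propyne on the left-hand side, `C[C:3]#[CH:2]`, with the methyl group on C3 and hydrogen on C2. Its partner in each is an open-chain ketene: C10 is doubly bonded to O5 and to C6, and C6 is singly bonded to C7, a ketone carbon that carries O8. Each right-hand side is one molecule with a six-membered ring that holds one oxygen atom. That ring runs through O8, C2, C3, C10, C6 and C7, with O5 as a carbonyl oxygen on C10. Two bonds form, O8-C2 and C10-C3. No connection between two atoms is gone; what is gone is multiple bonding. O8-C7 drops to a single bond, C6-C10 drops to a single bond, and the C2-C3 triple bond becomes a double bond. C7-C6 rises to a double bond. The one group that is changed stands on C7, an atom whose bonds change, on both sides: a cyclopentyl ring in the cyclopentyl member, and in the methoxymethyl member a methoxymethyl group joined through its methylene carbon. On the right-hand side, its ring neighbours are O8 and C6.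

One definition serves both members: right-hand side less left-hand side, taken between the separate, relaxed molecules of the two sides; what is compared throughout is the electronic reaction energy in the gas phase; at neither level is a structure relaxed again: reactants and products stand as optimised at B3LYP-D3(BJ)/def2-SVP; which member has the lower, that is the more negative, reaction energy is said only for differences above 1.0 kcal/mol.

The reaction energies at M06-2X/def2-TZVP are -55.9 kcal/mol (the cyclopentyl member) and -53.9 kcal/mol (the methoxymethyl member); the difference comes to 2.0 kcal/mol, and the lower value belongs to the cyclopentyl member.

At ωB97M-V/def2-TZVP the reaction energy of the cyclopentyl member is -56.3 kcal/mol and that of the methoxymethyl member -53.5 kcal/mol; the difference comes to 2.8 kcal/mol, and the lower value belongs to the cyclopentyl member.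

The difference, the methoxymethyl member's reaction energy less the cyclopentyl member's, is what a formal exchange would cost or give: the methoxymethyl member's reaction forwards together with the cyclopentyl member's backwards.

On going from M06-2X/def2-TZVP to ωB97M-V/def2-TZVP the reaction energy of the cyclopentyl member shifts by -0.4 kcal/mol, the one of the methoxymethyl member by +0.4 kcal/mol: the difference goes from +2.0 kcal/mol to +2.8 kcal/mol, a change of 0.8 kcal/mol.

In this class, where 335 pairs of 231 reactions are counted, one reaction energy shifts by 0.5 kcal/mol and a pair's difference by 0.3 kcal/mol (median sizes); in eight pairs out of ten the difference changes by 0.6 kcal/mol at most; a lower member can be named at M06-2X/def2-TZVP in 215 pairs: at ωB97M-V/def2-TZVP the same member is lower in 203, the other in none, and the call is too close in 12; this pair is one of the pairs counted for the class.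

On a further pair from this class, the difference at M06-2X/def2-TZVP is kept as the estimate at ωB97M-V/def2-TZVP, with 0.6 kcal/mol either way covering eight cases out of ten; the ranking is kept in 203 of 215 ranked pairs; one reaction energy alone shifts by 0.5 kcal/mol in the median, more than the 0.3 kcal/mol of a difference but short of double; what is measured is the change of level, not the error of either level.

This pair: a change of 0.8 kcal/mol in the difference, outside the 0.6 kcal/mol that covers eight pairs in ten; and the cyclopentyl member keeps the lower reaction energy from M06-2X/def2-TZVP to ωB97M-V/def2-TZVP.

How often such an estimate holds was counted on some computed cases of the class; for further cases it may hold less often.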